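In the step `COc1ccc([C:1]2=[CH:7][O:5][C@@H:9]2C)cc1>>COc1ccc(/[C:1]([CH:7]=[O:5])=[CH:9]\C)cc1`, which bonds change, and how high is the barrier that the ring opening has to pass?

O5-C9 is the one bond that has to break, and no bond between a new pair of atoms has to be made. The three other changes are changes of order along the chain C9, C1, C7, O5. C7-C1 drops to a single bond. O5-C7 rises to a double bond. C1-C9 rises to a double bond.

The reactant `COc1ccc([C:1]2=[CH:7][O:5][C@@H:9]2C)cc1` is a four-membered ring of C1, C7, O5 and C9, with one carbon-carbon double bond, between C1 and C7, and one ring oxygen, O5. C1 carries the para-methoxyphenyl group, C7 carries a hydrogen, and C9 carries a hydrogen and the methyl group. C9 is the one stereocentre of the reactant. O5 leaves this saturated carbon and stays on C7.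

The product `C/[CH:9]=[C:1](/[CH:7]=[O:5])c1ccc(OC)cc1` is an open-chain aldehyde. O5 is its carbonyl oxygen and C7 its carbonyl carbon. C1 bears the aldehyde group, the aryl ring and a double bond to C9. The stereocentre at C9 is gone, and the drawn double bond has the methyl group on C9 cis to the aryl ring. Counted in curly arrows, two electron pairs move: the pair of O5-C9 and the pair of the double bond between C1 and C7 become the two double bonds of the product.

What remains is the height of the barrier on this path from ring to chain.

Each number in a solvent rests on single points at the gas-phase geometries, in electronic energy at B3LYP-D3(BJ)/def2-SVP, and is set against the gas phase; the barrier is counted from the minimum at the reactant end of the path; up to 0.5 kcal/mol counts as about the same. For the opening of the ring, the calculation finds a barrier of 23.7 kcal/mol in the gas phase. In acetonitrile the conductor-like model lowers the barrier by 1.3 kcal/mol and SMD lowers it by 1.1 kcal/mol. In toluene the conductor-like model lowers the barrier by 0.7 kcal/mol and SMD lowers it by 0.6 kcal/mol. In the conductor-like model the barrier comes out 0.6 kcal/mol lower in acetonitrile than in toluene. Charges are IAO charges. The labelled atoms are C1, C7, O5 and C9, the four atoms of the drawn ring, and at them O5-C9 breaks, O5-C7 and C1-C9 rise to double bonds, and C7-C1 drops to a single bond. Signs aside, the labelled atoms bear 0.16 e more charge at the transition state than at the reactant end of the path. Of every 100 steps computed alike whose labelled atoms bear over 0.10 e more charge, signs aside, at the transition state, acetonitrile in the conductor-like model lowers the barrier in 64, leaves it about the same in 20 and raises it in 16: this step is one of the 64 with the lower barrier; in SMD acetonitrile lowers this step's barrier.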